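In `N#Cc1cccc([CH2:6][OH:3])c1`, C6 carries the hydroxyl oxygen O3 and a benzene ring with a cyano group meta to it. The ketone `[O:8]=[C:9]1CCC1` has a ring of four atoms. Its carbonyl carbon is C9 and its oxygen is O8. The whole step is drawn as `N#Cc1cccc([CH2:6][OH:3])c1.C1C[C:9](=[O:8])C1>>N#Cc1cccc([CH:6]=[O:3])c1.C1C[CH:9]([OH:8])C1`. The step drawn here, read from left to right, is an uncatalysed transfer of two hydrogens from an alcohol to a carbonyl group. The bonds H6-C6 and O3-H3 break, H6-C9 and H3-O8 form, C6-O3 gains double-bond character and C9-O8 drops to a single bond.

The forecaster pictured H6 and H3 moving through one tight arrangement with no Lewis acid to hold the two oxygens. It reasoned that H6 would have to be squeezed between two carbons. The forecaster expected such a step to be costly in the gas phase. The forecaster thought that the ring on C6 would help the carbon losing H6 but that the cyano group would blunt this help. It reasoned that C9 should take up H6 more readily in its small ring, and that the barrier should come out slightly lower than for an ordinary ketone. For the energy of reaction, the forecaster expected the new carbonyl group to gain from conjugation with the ring. It expected the small ring to be better off with a tetrahedral C9. It expected both changes to run downhill and the step as a whole to be moderately exothermic.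

Unless the sentence names something else, read every energy as electronic energy at ωB97M-V/def2-TZVP on geometries from B3LYP-D3(BJ)/def2-SVP in the gas phase and every barrier as measured from the separated molecules. The calculation assigns the step a 28.6 kcal/mol barrier above the separated molecules, in electronic energy at ωB97M-V/def2-TZVP//B3LYP-D3(BJ)/def2-SVP in the gas phase. The blind forecast of 45.0 kcal/mol for the barrier in electronic energy above the separated molecules at ωB97M-V/def2-TZVP//B3LYP-D3(BJ)/def2-SVP in the gas phase was 16.4 kcal/mol too high.

The two partners can also sit together as a complex, and that minimum offers a second zero for the count. The same saddle point then carries a 38.8 kcal/mol barrier above the complex of the two partners, in electronic energy at ωB97M-V/def2-TZVP//B3LYP-D3(BJ)/def2-SVP in the gas phase. Counted from the complex of the two partners the barrier in electronic energy at B3LYP-D3(BJ)/def2-SVP in the gas phase is 13.5 kcal/mol higher than counted from the separated molecules. The depth of the complex is no sharp number here: in a double-zeta basis close partners borrow each other's basis functions, and that lowers both the complex and the transition state by a few kcal/mol against the separated molecules.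

A change of method on fixed structures gives a further set of numbers. Keeping the structures of the saddle point and of the minima on both sides as B3LYP-D3(BJ)/def2-SVP gave them, the barrier in electronic energy above the separated molecules in the gas phase is 19.5 kcal/mol at B3LYP-D3(BJ)/def2-SVP, 24.2 kcal/mol at B3LYP-D3(BJ)/def2-TZVP, 26.6 kcal/mol at M06-2X/6-31G(d) and 28.6 kcal/mol at ωB97M-V/def2-TZVP. Set against the level of the geometries, in electronic energy in the gas phase, the change from B3LYP-D3(BJ)/def2-SVP to B3LYP-D3(BJ)/def2-TZVP//B3LYP-D3(BJ)/def2-SVP raises the barrier, counted from the separated molecules, by 4.7 kcal/mol. Likewise, in electronic energy in the gas phase, the change from B3LYP-D3(BJ)/def2-SVP to M06-2X/6-31G(d)//B3LYP-D3(BJ)/def2-SVP raises the barrier, counted from the separated molecules, by 7.1 kcal/mol.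

Continuum solvent comes last. For acetonitrile, at B3LYP-D3(BJ)/def2-SVP, in electronic energy, a conductor-like polarizable continuum model of acetonitrile in place of the gas phase raises the barrier, counted from the separated molecules, by 3.0 kcal/mol. The second model of that solvent gives its own figure: at B3LYP-D3(BJ)/def2-SVP, in electronic energy, the SMD (solvation model based on density) continuum model of acetonitrile in place of the gas phase raises the barrier, counted from the separated molecules, by 2.6 kcal/mol. For toluene, at B3LYP-D3(BJ)/def2-SVP, in electronic energy, a conductor-like polarizable continuum model of toluene in place of the gas phase raises the barrier, counted from the separated molecules, by 1.7 kcal/mol. The second model of toluene gives another: at B3LYP-D3(BJ)/def2-SVP, in electronic energy, the SMD (solvation model based on density) continuum model of toluene in place of the gas phase raises the barrier, counted from the separated molecules, by 1.9 kcal/mol.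

The path ends on the aldehyde and the cyclobutanol. The calculation reports a reaction energy of 6.2 kcal/mol between the minima at the two ends of the path, in electronic energy at ωB97M-V/def2-TZVP//B3LYP-D3(BJ)/def2-SVP in the gas phase. The smaller basis gives a reaction energy of 4.0 kcal/mol between the minima at the two ends of the path, in electronic energy at B3LYP-D3(BJ)/def2-SVP in the gas phase. The two sides stand at a reaction energy of 2.7 kcal/mol between the separate, relaxed molecules of the two sides, in electronic energy at ωB97M-V/def2-TZVP//B3LYP-D3(BJ)/def2-SVP in the gas phase. The blind forecast of -6.0 kcal/mol for the reaction energy in electronic energy between the separate, relaxed molecules of the two sides at ωB97M-V/def2-TZVP//B3LYP-D3(BJ)/def2-SVP in the gas phase was 8.7 kcal/mol too low.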